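`C=CC[N+:8](=[CH2:9])[O-:2].C[C:3]#[CH:5]>>C=CC[N:8]1[CH2:9][C:3](C)=[CH:5][O:2]1`

`C=CC[N+:8](=[CH2:9])[O-:2].C1CC1[C:3]#[CH:5]>>C=CC[N:8]1[CH2:9][C:3](C2CC2)=[CH:5][O:2]1`

The pair shown is made of two reactions of a single class: from left to right as drawn, a 1,3-dipolar cycloaddition of a nitrone to an alkyne each time.

The two reactions differ at one place: the group on C3 is a methyl group in the methyl member and a cyclopropyl group, attached through one ring carbon, in the cyclopropyl member. On the left-hand side of each reaction stand two separate molecules. One is the same nitrone in both members: N8 carries a positive formal charge, an allyl group and O2, which carries a negative formal charge, and N8 is double-bonded to the methylene carbon C9. The other is a terminal alkyne, propyne in the methyl member and ethynylcyclopropane in the cyclopropyl member, with a triple bond between C3 and C5 and a hydrogen on C5. On the right-hand side of each stands one molecule with a ring of five atoms, in the sequence N8, C9, C3, C5, O2, and neither formal charge remains. For both members the right-hand side has two bonds that the left-hand side has not: C9-C3 forms, and O2-C5 forms. C9-N8 drops to a single bond, and C3-C5 drops to a double bond. The varied group stands on C3 on both sides, directly on an atom whose bonds change: on the alkyne carbon at the left, on the ring carbon bonded to C9 and C5 at the right.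

One definition serves both members: right-hand side less left-hand side, taken between the separate, relaxed molecules of the two sides; what is compared throughout is the electronic reaction energy in the gas phase; reaction energies are ranked with their signs, the more negative being the lower, and not ranked at 1.0 kcal/mol or less apart; the same structures, those optimised at B3LYP-D3(BJ)/def2-SVP, are used at both levels.

At B3LYP-D3(BJ)/def2-SVP the methyl member shows a reaction energy of -49.0 kcal/mol, the cyclopropyl member one of -49.2 kcal/mol; the two differ by 0.2 kcal/mol: too close to call.

The methyl member's reaction energy at ωB97M-V/def2-TZVP amounts to -48.8 kcal/mol, the cyclopropyl member's to -49.9 kcal/mol; the difference comes to 1.1 kcal/mol, and the lower value belongs to the cyclopropyl member.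

The difference, the cyclopropyl member's reaction energy less the methyl member's, is what a formal exchange would cost or give: the cyclopropyl member's reaction forwards together with the methyl member's backwards.

The methyl member's reaction energy shifts by +0.2 kcal/mol between B3LYP-D3(BJ)/def2-SVP and ωB97M-V/def2-TZVP; the cyclopropyl member's shifts by -0.7 kcal/mol; the difference between the two changes by 0.9 kcal/mol, from -0.2 kcal/mol to -1.1 kcal/mol.

The count for this class covers 293 pairs built from 297 reactions: a pair's difference changes by a median of 0.7 kcal/mol, against 0.9 kcal/mol for a reaction energy alone, both as sizes; in eight pairs out of ten the change is 1.9 kcal/mol or less; 188 pairs can be ranked at B3LYP-D3(BJ)/def2-SVP, and at ωB97M-V/def2-TZVP the ranking is unchanged in 174, reversed in none and lost, as too close, in 14; this pair was itself counted.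

If a further pair from the class is to be judged, estimate the difference at ωB97M-V/def2-TZVP by the one at B3LYP-D3(BJ)/def2-SVP; eight times out of ten the two lie within 1.9 kcal/mol; the ranking is kept in 174 of 188 ranked pairs; one reaction energy alone shifts by 0.9 kcal/mol in the median, more than the 0.7 kcal/mol of a difference but short of double; the counts compare one setting with the other and give no verdict on either level.

Carried over unchanged, this pair's difference would be off by 0.9 kcal/mol, within the 1.9 kcal/mol allowed; at B3LYP-D3(BJ)/def2-SVP no lower member can be named, while at ωB97M-V/def2-TZVP the cyclopropyl member lies lower.

How often such an estimate holds was counted on some computed cases of the class; for further cases it may hold less often.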